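On seeing the five-membered ring of `C=C1NCNO1`, the forecaster thought of a fragmentation that would expel a small imine and contract what remains into a three-membered ring. The labelled reaction is `C=[C:3]1O[NH:7][CH2:2][NH:5]1>>[NH:5]=[CH2:2].C=[C:3]1O[NH:7]1`. In the reactant, C3 carries an exocyclic methylene group and is bonded to the ring oxygen and to N5; C2 is a methylene unit between N5 and N7, and N7 is bonded to the oxygen. On the product side stand two molecules, `[CH2:2]=[NH:5]` and `C=[C:3]1[NH:7]O1`. Between the two pictures N5-C3 breaks and C2-N7 breaks, N7-C3 forms, and C2-N5 rises to a double bond. The four reacting atoms C3, N5, C2 and N7 make up a four-membered ring at the saddle point.

The forecaster reasoned that the groups around these atoms would give the step no help. It mistook both nitrogens for plain secondary amines, though N7 is a hydroxylamine nitrogen and N5 an enamine nitrogen, and reasoned from that premise that no push-pull assistance should be available. The new three-membered ring with its exocyclic double bond was expected to be costly to build, and the forecaster judged that the pi bond of the departing imine would repay only part of that cost. The forecaster concluded that the products should lie high above the reactant. The barrier was expected to exceed that of ordinary pericyclic fragmentations. A high-lying product side should, in the forecaster's view, give a transition state that looks like the products. The forecaster pictured N5-C3 as well stretched at that point. N7-C3 was expected to be near its final length, yet still beyond a normal single bond. The guess on position was a late transition state.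

The geometry comes next. The calculation gives lengths of 1.51 Å for N7-C3 and 2.05 Å for N5-C3 and 1.65 Å for C2-N7 at the transition state. Among the two bonds at C3, N7-C3 at the transition state, 1.51 Å, is shorter than N5-C3, 2.05 Å. Among the two breaking bonds, N5-C3 at the transition state, 2.05 Å, is longer than C2-N7, 1.65 Å.

How far has each bond changed? For what follows, bond orders are Wiberg bond orders in the IAO basis and charges are IAO charges, at B3LYP-D3(BJ)/def2-SVP on the data set's geometries. The calculation gives an N7-C3 bond order of 0.77 at the transition state, an N5-C3 bond order of 0.38 and a C2-N7 bond order of 0.68. The bond inside the departing imine shows a C2-N5 bond order of 1.27. Expressed as shares of the change between reactant and product, N7-C3 stands at 75% of its change in bond order, and N5-C3 stands at 66% of its change in bond order. For the third bond, C2-N7 stands at 33% of its change in bond order. On the two bonds at N7: at the transition state, N7-C3 is further along than C2-N7. Over the whole set, on average the three forming and breaking bonds stand at 58% of their change in bond order at the transition state. The charges the calculation gives are 0.34 e on C3 and -0.59 e on N5.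

The remaining question is how high the saddle point stands. For the energies, barriers are counted from the reactant as the data set optimised it on its own; unless something else is named they are given in electronic energy, in the gas phase, at B3LYP-D3/TZVP. The energies are the RGD1 data set's own, at B3LYP-D3/TZVP; the set assigned the saddle point to this reaction with a trained classifier and reports no path followed from it at a DFT level; bond orders and charges are ours, at B3LYP-D3(BJ)/def2-SVP on the data set's geometries. The calculation gives a barrier of 95.7 kcal/mol in electronic energy at B3LYP-D3/TZVP in the gas phase (above the reactant as the data set optimised it on its own). For the two sides it gives a reaction energy of 46.3 kcal/mol in electronic energy at B3LYP-D3/TZVP in the gas phase (between the molecules of the two sides, each as the data set optimised it on its own). The back reaction, from imine and three-membered ring, has a 49.4 kcal/mol reverse barrier in electronic energy at B3LYP-D3/TZVP in the gas phase (above the separate products, each as the data set optimised it on its own).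

The verdicts go item by item. On the height: the blind forecast of 58.0 kcal/mol for the barrier in electronic energy at B3LYP-D3/TZVP in the gas phase (above the reactant as the data set optimised it on its own) came out 37.7 kcal/mol too low. On the forming bond: the blind forecast of 1.95 Å for N7-C3 at the transition state came out 0.44 Å too long. On the bond between C3 and the imine nitrogen: the forecast of 2.05 Å for N5-C3 came out exactly right, which counts as a hit. On the position of the saddle point: the blind forecast that the transition state would be late does not hold: the saddle point is central.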